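What sits at the reacting atoms? In the thiosulfinate `CC(C)(C)[S@:9](=[O:6])[S:2][CH2:8]c1ccco1`, S9 carries a tert-butyl group, the oxygen O6 and S2. C8 is a methylene carbon between S2 and the furan ring, bonded to the ring carbon next to the ring oxygen, and H8 is one of its two hydrogens.

The step as drawn is `CC(C)(C)[S@:9](=[O:6])[S:2][CH2:8]c1ccco1>>CC(C)(C)[S:9][OH:6].c1coc([CH:8]=[S:2])c1`.

The step drawn here, read from left to right, is a syn elimination of a thiosulfinate over five centres, giving a thiocarbonyl compound and a sulfenic acid.

Which bonds change, and between which atoms? The H8-C8 bond breaks and H8 forms a new bond to O6. The S2-S9 bond breaks. S9-O6 drops to a single bond, and C8-S2 rises to a double bond. At the saddle point, H8, O6, S9, S2 and C8 form a ring of five atoms.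

What is new in the products? The sulfenic acid `CC(C)(C)[S:9][OH:6]` has a hydroxyl group on S9, which keeps its tert-butyl group. In the thiocarbonyl compound `[S:2]=[CH:8]c1ccco1`, C8 bears the furan ring, one hydrogen and a double bond to S2.

One level throughout, B3LYP-D3(BJ)/def2-SVP, gas phase, geometries and harmonic frequencies included; in this class one molecule passes through the saddle point; each barrier is taken from the reactant at its lowest located minimum.

At absolute zero the vibrations still hold energy, the zero-point energy; its change up to the saddle point corrects the electronic barrier.

A barrier of 11.3 kcal/mol with zero-point energy stands beside this step's electronic barrier of 14.8 kcal/mol: the correction is -3.5 kcal/mol.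

96 steps counted for the class: a median correction of -3.5 kcal/mol, four in five between -3.9 kcal/mol and -3.3 kcal/mol; this step's correction lies inside that range.

A margin of 0.4 kcal/mol around the electronic barrier less 3.5 kcal/mol took in at least four in five of these steps: keep it for a further step.

Checked on this step itself: 11.3 kcal/mol from the rule, 11.3 kcal/mol from the calculation, a distance of 0.0 kcal/mol, inside the margin. The def2-SVP basis is too small for the bonds of oxidised sulfur. On the same geometries the more reliable ωB97M-V/def2-TZVP gives this step an electronic barrier of 25.5 kcal/mol.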